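Start from what sits on the reacting atoms, with the reaction as drawn: `CC(C)(C)[S@H+:8][SiH2-:3]>>CC(C)(C)[S:8][SiH3:3]`. As drawn, from left to right, this step is a shift of a hydrogen from sulfur to silicon in the Lewis adduct of a silylene with a single thiol molecule, the second half of the insertion into the S-H bond, computed in the gas phase. In the reactant, S8 carries three groups: a tert-butyl group through its quaternary carbon, the hydrogen H8 and the silicon Si3. S8 is drawn with a formal positive charge. Si3 carries S8 and two hydrogens of its own, and it is drawn with a formal negative charge. These two formal charges sit on directly bonded atoms and cancel, leaving the molecule neutral overall. One molecule stands on each side of the arrow, with the same atoms. H8 is the one hydrogen on sulfur. The S8-H8 bond breaks and the Si3-H8 bond forms in the same step. New in the product is the Si3-H8 bond: Si3 now bears three hydrogens and S8, S8 bears the tert-butyl group and Si3, and neither atom is drawn with a formal charge. In this class one molecule passes through the saddle point; its barriers here are measured from the reactant at its lowest located minimum, at B3LYP-D3(BJ)/def2-SVP, on that level's own geometries and harmonic frequencies, the gas ideal at 1 atm, 298.15 K. A Gibbs free energy of activation adds to the electronic barrier the changes in zero-point energy, thermal enthalpy and, times minus the temperature, entropy. This step's correction, -2.2 kcal/mol, is the barrier in free energy, 16.2 kcal/mol, less the electronic barrier, 18.4 kcal/mol. -2.2 kcal/mol is the median correction over 141 of the class's steps, and -2.8 kcal/mol to -1.7 kcal/mol holds four in five of them; the step told here lies inside that range. Once 2.2 kcal/mol was taken off, the electronic barrier came within the margin, 0.6 kcal/mol, of the barrier in free energy in at least four of five counted steps; estimate a further step likewise. For this step the median correction gives 16.2 kcal/mol, the computed barrier 16.2 kcal/mol: a gap of 0.0 kcal/mol, inside the margin.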